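How high is the barrier of this step, and is it one number or several?

Start with the groups around the reacting atoms in `C[C:5](=O)[N:6](C)/[C:9](C)=[N:2]/C(F)F>>C[C:5](=O)[N:2](C(F)F)/[C:9](C)=[N:6]/C`. On the left, N6 carries a methyl group and the acetyl group, whose carbonyl carbon is C5. N6 is also bonded to C9, which bears a methyl group of its own and is double-bonded to N2. N2 carries the difluoromethyl group. On the right, C5 sits on N2 beside the difluoromethyl group, and N6 keeps its methyl group and is double-bonded to C9. So C5-N2 forms and C5-N6 breaks, while N6-C9 rises to a double bond and C9-N2 drops to a single bond.

As drawn, from left to right, this step is a 1,3-shift of an acyl group between the two nitrogens of an amidine.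

Before any calculation, what should one look for? The forecaster pictured C5 partly bonded to both nitrogens in a cyclic arrangement. It reasoned that such an arrangement would be costly and that the amide conjugation of the reactant must be given up on the way. It also argued that the carbonyl oxygen could absorb charge and that N2 would be a good nucleophile, which would temper the cost. For the two ends, the forecaster reasoned that the methyl group on N6 would strengthen amide conjugation in the reactant. It expected the difluoromethyl group on the amide nitrogen of the product to weaken donation into the carbonyl. The methyl group on the imine nitrogen should compensate only in part, so the forecaster concluded that the step should cost energy overall.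

One saddle point can carry several numbers, so we fix the terms now. For what comes next, barriers are counted from the reactant at its lowest located minimum; unless something else is named they are given in electronic energy, in the gas phase, at ωB97M-V/def2-TZVP//B3LYP-D3(BJ)/def2-SVP. The calculation finds a 30.1 kcal/mol barrier in electronic energy above the reactant at its lowest located minimum at ωB97M-V/def2-TZVP//B3LYP-D3(BJ)/def2-SVP in the gas phase. On the height of this climb, the blind forecast of 33.0 kcal/mol for the barrier in electronic energy above the reactant at its lowest located minimum at ωB97M-V/def2-TZVP//B3LYP-D3(BJ)/def2-SVP in the gas phase came out 2.9 kcal/mol too high.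

Now keep the geometries and change only the method. Keeping the structures of the saddle point and of the minima on both sides as B3LYP-D3(BJ)/def2-SVP gave them, the barrier in electronic energy above the reactant at its lowest located minimum in the gas phase is 28.9 kcal/mol at B3LYP-D3(BJ)/def2-SVP, 29.6 kcal/mol at B3LYP-D3(BJ)/6-31G(d), 32.0 kcal/mol at M06-2X/def2-TZVP, 27.5 kcal/mol at PBE0-D3(BJ)/def2-TZVP and 30.1 kcal/mol at ωB97M-V/def2-TZVP. Each of these can be set against the method that built the geometries. First, going from B3LYP-D3(BJ)/def2-SVP to B3LYP-D3(BJ)/6-31G(d)//B3LYP-D3(BJ)/def2-SVP, in electronic energy in the gas phase, moves the barrier, counted from the reactant at its lowest located minimum, by 0.7 kcal/mol, which counts as about the same. Next, going from B3LYP-D3(BJ)/def2-SVP to M06-2X/def2-TZVP//B3LYP-D3(BJ)/def2-SVP, in electronic energy in the gas phase, raises the barrier, counted from the reactant at its lowest located minimum, by 3.1 kcal/mol. And then, going from B3LYP-D3(BJ)/def2-SVP to PBE0-D3(BJ)/def2-TZVP//B3LYP-D3(BJ)/def2-SVP, in electronic energy in the gas phase, lowers the barrier, counted from the reactant at its lowest located minimum, by 1.4 kcal/mol.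

Where does the step lead? The path closes with a 2.6 kcal/mol reaction energy in electronic energy between the minima at the two ends of the path at ωB97M-V/def2-TZVP//B3LYP-D3(BJ)/def2-SVP in the gas phase. The geometry's own method gives a 1.7 kcal/mol reaction energy in electronic energy between the minima at the two ends of the path at B3LYP-D3(BJ)/def2-SVP in the gas phase. The two sides show a 1.7 kcal/mol reaction energy in electronic energy between the separate, relaxed molecules of the two sides at ωB97M-V/def2-TZVP//B3LYP-D3(BJ)/def2-SVP in the gas phase. The blind forecast of 3.0 kcal/mol for the reaction energy in electronic energy between the separate, relaxed molecules of the two sides at ωB97M-V/def2-TZVP//B3LYP-D3(BJ)/def2-SVP in the gas phase came out 1.3 kcal/mol too high, which counts as a hit.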